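Two bonds change in `[Br-:5].CC[S@@+:8](C)[CH3:6]>>[Br:5][CH3:6].CC[S:8]C`: Br5-C6 forms and C6-S8 breaks. The bromide ion `[Br-:5]` arrives as a free anion, and the sulfonium cation `CC[S+:8](C)[CH3:6]` carries three carbon groups on S8, namely two methyl groups and one ethyl group. C6 is one of the methyl carbons. It passes from S8 to Br5 in the same step, which leaves the neutral products `CBr` and `CCSC`. The formal charges of the two reactants cancel in the products. One saddle point lies between the two sides, and its height has to be quoted against something. How high is the barrier, from which starting point is it counted, and what do other levels of theory give on the same geometries? A convention comes before any energy: unless something else is named, an energy here is an electronic energy at ωB97M-V/def2-TZVP on geometries from B3LYP-D3(BJ)/ma-def2-SVP (with p functions on hydrogen) in a conductor-like polarizable continuum model of acetonitrile, and a barrier is counted from the separated molecules; the geometries were optimised in that medium too. With that convention the methyl transfer has a barrier of 25.7 kcal/mol in electronic energy above the separated molecules at ωB97M-V/def2-TZVP//B3LYP-D3(BJ)/ma-def2-SVP (with p functions on hydrogen) in a conductor-like polarizable continuum model of acetonitrile. Which other starting point does a pair of oppositely charged ions offer? For the same saddle point the calculation also finds a barrier of 28.7 kcal/mol in electronic energy above the complex of the two partners at ωB97M-V/def2-TZVP//B3LYP-D3(BJ)/ma-def2-SVP (with p functions on hydrogen) in a conductor-like polarizable continuum model of acetonitrile. How far apart do the two zeros lie at the level of the geometries themselves? There, counted from the complex of the two partners the barrier in electronic energy at B3LYP-D3(BJ)/ma-def2-SVP (with p functions on hydrogen) in a conductor-like polarizable continuum model of acetonitrile is 2.6 kcal/mol higher than counted from the separated molecules. One caution: in a basis of this size each partner borrows the other's basis functions once the two are close, which lowers the complex and the transition state by a few kcal/mol against the separated molecules (basis-set superposition). The remaining question concerns the level of theory, with the structures held fixed. Set side by side, on the geometries optimised at B3LYP-D3(BJ)/ma-def2-SVP (with p functions on hydrogen), the saddle point's and those of the minima on both sides, the barrier in electronic energy above the separated molecules in a conductor-like polarizable continuum model of acetonitrile comes to 20.8 kcal/mol at B3LYP-D3(BJ)/ma-def2-SVP (with p functions on hydrogen), 25.1 kcal/mol at M06-2X/def2-TZVP, 23.5 kcal/mol at PBE0-D3(BJ)/def2-TZVP, 27.4 kcal/mol at ωB97X-D/def2-TZVP and 25.7 kcal/mol at ωB97M-V/def2-TZVP.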